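`c1ccc([C:10]([CH:2]=[C:3]=[O:5])=[O:8])cc1.FC(F)(F)[C:9]#[CH:6]`

What has to be made and what has to change among O8, C6, C3 and C9, and along the chain through C10 and C2, in `c1ccc([C:10]([CH:2]=[C:3]=[O:5])=[O:8])cc1.FC(F)(F)[C:9]#[CH:6]>>FC(F)(F)[c:9]1[c:3](=[O:5])[cH:2][c:10](-c2ccccc2)[o:8][cH:6]1`?

The step drawn here, read from left to right, is a [4+2] cycloaddition of an alpha-oxoketene with an alkyne to a 4H-pyran-4-one.

Which atoms does the alpha-oxoketene bring? The molecule `[O:5]=[C:3]=[CH:2][C:10](=[O:8])c1ccccc1` carries the chain O8, C10, C2, C3. O8 is a carbonyl oxygen, double-bonded to C10. C10 also bears the phenyl group and is joined by a single bond to C2. C2 bears one hydrogen and is double-bonded to C3, the central carbon of the ketene unit, and C3 carries O5 by a double bond.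

Which atoms does the alkyne bring? The molecule `[CH:6]#[C:9]C(F)(F)F` has two carbons joined by a triple bond. C6 is the terminal end and bears one hydrogen; C9 bears the trifluoromethyl group.

Which bonds are new? Two bonds form. O8-C6 joins the ketone oxygen to the terminal alkyne carbon, and C3-C9 joins the ketene carbon to the alkyne carbon with the trifluoromethyl group. Nothing breaks outright.

What becomes of the bonds already there? C10-C2 rises to a double bond. O8-C10 drops to a single bond. C2-C3 drops to a single bond. C6-C9 drops to a double bond.

What is new in the product? The molecule `[O:5]=[c:3]1[cH:2][c:10](-c2ccccc2)[o:8][cH:6][c:9]1C(F)(F)F` holds a new six-membered ring with O8 as its one ring oxygen. C3 bears O5 as a carbonyl oxygen outside the ring, and C2 and C6 each keep their hydrogen.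

Electronic energies in the gas phase, barriers from the separated molecules; both levels on geometries from B3LYP-D3(BJ)/def2-SVP. The barrier of this step: 14.0 kcal/mol at B3LYP-D3(BJ)/def2-SVP; 21.7 kcal/mol at ωB97M-V/def2-TZVP; the move, +7.7 kcal/mol. Among the 127 steps of its class computed alike the median move is +7.4 kcal/mol; between +6.1 kcal/mol and +8.2 kcal/mol lie eight of ten: this step lies inside that span. The barrier at B3LYP-D3(BJ)/def2-SVP with the class's median added came within 1.3 kcal/mol of the barrier at ωB97M-V/def2-TZVP in eight of ten or more of these steps: allow for as much on a next step of the class. On this step itself 14.0 kcal/mol with the median added gives 21.4 kcal/mol, 0.3 kcal/mol from the 21.7 kcal/mol at ωB97M-V/def2-TZVP: within that allowance; with nothing added the two barriers lie 7.7 kcal/mol apart; this step is one of the 127 steps counted.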